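Start with the ring of five reacting atoms at the saddle point, and find them in the reaction as drawn: `[CH2:5]=[N+:4]=[N-:3].C[C:2]#[C:6]c1ccccc1F>>C[C:2]1=[C:6](c2ccccc2F)[CH2:5][N:4]=[N:3]1`. Which atoms are they? You take C5, N4 and N3 from the chain of the first molecule, then C2 and C6 from the triple bond of the second.

As drawn, from left to right, this step is a 1,3-dipolar cycloaddition of a diazo compound to an alkyne.

Now read the structures. C5 carries two hydrogens, N3 is the open end of the chain, and N4 stands between them. In the second molecule, C2 bears the methyl group and C6 bears the fluorinated benzene ring. What must happen to connect them? Two bonds form: C5-C6 at one end of the chain and N3-C2 at the other. C5-N4 drops to a single bond. C6-C2 is drawn triple on the left and double on the right. In the product, five atoms make up a new ring, and the methyl group and the fluorinated benzene ring stay on their carbons.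

Where does the geometry come from? The saddle point and the minima on both sides were optimised at B3LYP-D3(BJ)/def2-SVP. Two further levels enter as single points on those same geometries: PBE0-D3(BJ)/def2-TZVP, then ωB97X-D/def2-SVP. So you have three questions to put to this one saddle point. What happens to the barrier when you change the level? How high is it at each level? And what does each level say of the reaction energy?

Before any number, fix the convention: energies are given in electronic energy at B3LYP-D3(BJ)/def2-SVP in the gas phase and a barrier is counted from the separated molecules, unless something else is named.

Take the shifts, beginning with the first of the two further levels. From B3LYP-D3(BJ)/def2-SVP to PBE0-D3(BJ)/def2-TZVP//B3LYP-D3(BJ)/def2-SVP the barrier, counted from the separated molecules, rises by 1.3 kcal/mol; both barriers are in electronic energy in the gas phase.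

And the second of them? From B3LYP-D3(BJ)/def2-SVP to ωB97X-D/def2-SVP//B3LYP-D3(BJ)/def2-SVP the barrier, counted from the separated molecules, rises by 3.0 kcal/mol; both barriers are in electronic energy in the gas phase.

What, then, are the barriers themselves? With the saddle point and the minima on both sides kept as optimised at B3LYP-D3(BJ)/def2-SVP, the barrier in electronic energy above the separated molecules in the gas phase comes to 14.8 kcal/mol at B3LYP-D3(BJ)/def2-SVP, 16.1 kcal/mol at PBE0-D3(BJ)/def2-TZVP and 17.8 kcal/mol at ωB97X-D/def2-SVP.

Now turn from the saddle point to the two ends of the path, the starting molecules and the ring product. Begin with a reaction energy that comes to -54.0 kcal/mol between the separate, relaxed molecules of the two sides, in electronic energy at B3LYP-D3(BJ)/def2-SVP in the gas phase. Next stands a reaction energy that comes to -59.0 kcal/mol between the separate, relaxed molecules of the two sides, in electronic energy at PBE0-D3(BJ)/def2-TZVP//B3LYP-D3(BJ)/def2-SVP in the gas phase. The list closes with a reaction energy that comes to -59.5 kcal/mol between the separate, relaxed molecules of the two sides, in electronic energy at ωB97X-D/def2-SVP//B3LYP-D3(BJ)/def2-SVP in the gas phase.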